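Start with the drawing. The dipole `[CH2-:10]/[N+:9](C)=[CH:3]\[C:6](C)=[O:7]` has an acetyl group on C3 and a bare methylene end at C10, and N9, which carries a methyl group, stands between them. It meets one of two alkenes, `C/[CH:4]=[CH:2]/C(F)(F)F` or `C/[CH:4]=[CH:2]/OC`. Both alkenes have a methyl group on C4. The one change is the group on C2: trifluoromethyl in one member, methoxy in the other. The reaction of the trifluoromethyl member is drawn as `C/[N+:9]([CH2-:10])=[CH:3]/[C:6](C)=[O:7].C/[CH:4]=[CH:2]/C(F)(F)F>>C[N:9]1[CH2:10][C@@H:4](C)[C@H:2](C(F)(F)F)[C@H:3]1[C:6](C)=[O:7]`. The methoxy member runs the same way, as `C/[N+:9]([CH2-:10])=[CH:3]/[C:6](C)=O.CO/[CH:2]=[CH:4]/C>>CO[C@H:2]1[C@H:3]([C:6](C)=O)[N:9](C)[CH2:10][C@@H:4]1C`. Two bonds form, C3-C2 and C10-C4, and C2-C4 and C3-N9 each drop to a single bond. The varied group therefore sits directly on an atom that gains a bond. The product `CC(=O)[C@@H]1[C@@H](C(F)(F)F)[C@H](C)CN1C` is a five-membered ring with one nitrogen, and the acetyl group stays on the ring as a side chain.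

The forecaster reasoned that C10 would be the nucleophilic end of the dipole. It reasoned that the methoxy alkene would be electron-rich and that C4 would be its nucleophilic carbon. Two nucleophilic ends meeting should make a poor pairing. The forecaster expected the trifluoromethyl alkene to be electron-poor and expected its empty orbital to lean toward C4. To the forecaster that would make C10 attacking C4 a complementary pairing. The forecaster concluded that the trifluoromethyl member would have the lower barrier, and it guessed a size for the gap.

Here the level is ωB97M-V/def2-TZVP//B3LYP-D3(BJ)/def2-SVP in the gas phase, energies are told in electronic energy and a barrier is measured from the separated molecules, save where something else is named. The blind forecast that the trifluoromethyl member would have the lower barrier holds: the barrier in electronic energy above the separated molecules at ωB97M-V/def2-TZVP//B3LYP-D3(BJ)/def2-SVP in the gas phase for the trifluoromethyl member, 1.9 kcal/mol, is lower than that for the methoxy member, 6.4 kcal/mol. As to the size of the gap, the blind forecast of 5.0 kcal/mol for the gap by which the trifluoromethyl member would lie below the other, both barriers taken in electronic energy above the separated molecules at ωB97M-V/def2-TZVP//B3LYP-D3(BJ)/def2-SVP in the gas phase, came out 0.5 kcal/mol too large, which counts as a hit. Set member against member, the barrier in electronic energy above the separated molecules at ωB97M-V/def2-TZVP//B3LYP-D3(BJ)/def2-SVP in the gas phase of the trifluoromethyl member lies 4.5 kcal/mol below that of the methoxy member.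

Now the two transition states. The varied group stands on C2. The bond to look at now is C3-C2. In the calculation, C3-C2 at the transition state of the methoxy member, 2.64 Å, is longer than that bond at the transition state of the trifluoromethyl member, 2.54 Å. For how far each bond has come, the bond orders are of Wiberg's kind, in the IAO basis, at B3LYP-D3(BJ)/def2-SVP. On this bond, the share of its change in bond order that C3-C2 has made at the transition state of the methoxy member, 20%, and that at the transition state of the trifluoromethyl member, 21%, are about the same.

C4, the partner of C10, is the neighbour of C2. Turning to C10-C4, C10-C4 at the transition state of the trifluoromethyl member, 2.25 Å, is longer than that bond at the transition state of the methoxy member, 2.11 Å, and the share of its change in bond order that C10-C4 has made at the transition state of the trifluoromethyl member, 35%, is smaller than that at the transition state of the methoxy member, 43%.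

Each member can also be read on its own. Within the methoxy member, C10-C4 at the transition state of the methoxy member, 2.11 Å, is shorter than C3-C2, 2.64 Å, and C10-C4 is further along than C3-C2 at the transition state of the methoxy member. Within the trifluoromethyl member, C3-C2 at the transition state of the trifluoromethyl member, 2.54 Å, is longer than C10-C4, 2.25 Å. Along the path, the transition state is early in both members. At the product end, the reaction energy in electronic energy between the separate, relaxed molecules of the two sides at ωB97M-V/def2-TZVP//B3LYP-D3(BJ)/def2-SVP in the gas phase for the methoxy member, -55.0 kcal/mol, is higher than that for the trifluoromethyl member, -57.0 kcal/mol. For a second reading of the barriers, the barrier in electronic energy above the separated molecules at B3LYP-D3(BJ)/def2-SVP in the gas phase for the trifluoromethyl member, -3.5 kcal/mol, is lower than that for the methoxy member, 1.4 kcal/mol.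

Does the C3-C2 distance go along with the barrier in this pair?

In this pair the lower barrier in electronic energy above the separated molecules at ωB97M-V/def2-TZVP//B3LYP-D3(BJ)/def2-SVP in the gas phase goes with the shorter C3-C2 distance at the transition state.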